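`C[C@@H:9](c1ccoc1)[OH:1].C/[CH:4]=[N:6]/C`

I start with what is drawn. C9 carries a methyl group, a furan ring, the oxygen O1 and the hydrogen H9. O1 carries the hydrogen H1. In the second molecule C4 carries a methyl group and one hydrogen, and N6 carries a methyl group. C4 and N6 share a double bond. I write the step down: `C[C@@H:9](c1ccoc1)[OH:1].C/[CH:4]=[N:6]/C>>C[C:9](c1ccoc1)=[O:1].C[CH2:4][NH:6]C`. The step drawn here, read from left to right, is an uncatalysed transfer of two hydrogens from an alcohol to an imine.

Now I read the changes. H9-C9 breaks and H9-C4 forms. O1-H1 breaks and H1-N6 forms. C9-O1 rises to a double bond. C4-N6 drops to a single bond. The furan ring is the same on both sides.

What would one expect from these structures alone? The forecaster reasoned that with no catalyst the two hydrogens in flight would carry the whole charge reorganisation. The forecaster thought that N6 would be a good proton acceptor. It expected H1 to move toward N6 at the outset, and that should make C4 more electrophilic. The forecaster judged that the hydride shift between the two carbons would be the harder event and would come behind. So H1-N6 was expected to change before H9-C9. The forecaster pictured both events crossing a single saddle with no intermediate, so the path should run in one stage. The forecaster reasoned that a hydride moving between neutral carbons with only a proton shift to assist should set the barrier. The forecaster argued that trading an alcohol and an imine for a ketone and an amine would be close to thermoneutral, so the transition state should sit near the middle of the path.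

I need energies now. The level is B3LYP-D3(BJ)/def2-SVP in the gas phase and the energies are given in electronic energy, unless something else is named; a barrier is counted from the complex of the two partners. By bond order is meant the Wiberg bond order in the IAO basis, by charge the IAO charge.

The atoms to watch are H9 and H1. In the calculation, at 3% of the stretch of the path in which the bonds change the electronic energy at B3LYP-D3(BJ)/def2-SVP in the gas phase is 14.1 kcal/mol above the complex of the two partners, with H9-C4 at 1.87 Å (bond order 0.06), H1-N6 at 1.65 Å (0.14), H9-C9 at 1.11 Å (0.86), O1-H1 at 0.99 Å (0.73).

Where does the transition state lie? The transition state lies at 46% of the stretch of the path in which the bonds change. The blind forecast that the transition state would be central holds: the four forming and breaking bonds have made 49% of their change in bond order at the transition state, on average: by that measure (under 40% early, over 60% late) it is central; where it lies on the way, in per cent of the stretch, is another measure.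

How high is the saddle? The computed climb is a 36.6 kcal/mol barrier in electronic energy above the complex of the two partners at ωB97M-V/def2-TZVP//B3LYP-D3(BJ)/def2-SVP in the gas phase. The second figure is a 29.8 kcal/mol barrier in electronic energy above the complex of the two partners at B3LYP-D3(BJ)/def2-SVP in the gas phase. The blind forecast of 35.0 kcal/mol for the barrier in electronic energy above the complex of the two partners at B3LYP-D3(BJ)/def2-SVP in the gas phase was 5.2 kcal/mol too high.

Do H1-N6 and H9-C9 change together or one after the other? The blind forecast that H1-N6 would change before H9-C9 along the path stays open: the calculation does not settle it.

How many stages does the path have? The forecast that the path would run in one stage holds: the path runs in one stage.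

Now I turn to H9-C9 and O1-H1. Next, at 75% of the stretch of the path in which the bonds change the electronic energy at B3LYP-D3(BJ)/def2-SVP in the gas phase is 14.6 kcal/mol above the complex of the two partners, with H9-C4 at 1.15 Å (bond order 0.79), H1-N6 at 1.03 Å (0.80), H9-C9 at 1.72 Å (0.12), O1-H1 at 1.62 Å (0.10). The point at 75% of that stretch is not the path's end: its energy stands 19.9 kcal/mol above the minimum at the product end of the path. The calculation gives a reaction energy in electronic energy between the minima at the two ends of the path at B3LYP-D3(BJ)/def2-SVP in the gas phase that comes to -5.3 kcal/mol. At this level, and between these minima, the step is more downhill than the forecaster's guess of close to thermoneutral.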